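A methoxy group and an acetoxy group sit on neighbouring ring carbons in `CO[C:1]1=[CH:4][C:5](=O)[C@@H:6]1OC(C)=O>>CO/[C:1]([CH:4]=[C:5]=O)=[CH:6]/OC(C)=O`.

As drawn, from left to right, this step is an electrocyclic ring opening of a cyclobutenone to a vinylketene.

What does the reactant hold? The ring of `CO[C:1]1=[CH:4][C:5](=O)[C@@H:6]1OC(C)=O` has four members, all of them carbon. C1 bears the methoxy group through its oxygen and is joined by a double bond to C4, which carries one hydrogen. C4 is bonded to C5, the ketone carbon, which bears the carbonyl oxygen. C5 is bonded to C6, and C6 is bonded back to C1. C6 is the one saturated carbon of the ring and the one stereocentre: it carries a hydrogen and the acetoxy group, attached through the ester oxygen.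

Which bonds change? One bond breaks: C5-C6, the ring bond between the ketone carbon and the carbon with the acetoxy group. No pair of atoms that was apart in the reactant becomes bonded. The other three changes are changes of order, all among the ring carbons. C5-C4 rises to a double bond. C1-C6 rises to a double bond. C4-C1 drops to a single bond. Nothing changes within the methoxy group or the acetoxy group.

What is new in the product? In `CO/[C:1]([CH:4]=[C:5]=O)=[CH:6]/OC(C)=O` the ring is gone and the four carbons form an open chain. One end of it is a ketene unit, where C5 bears its oxygen and C4 through two double bonds. The other end is an alkene: the double bond between C1 and C6 carries an oxygen substituent at each end, and the drawn structure places the methoxy group and the acetoxy group on opposite sides of it. C6 is no longer a stereocentre.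

Both barriers count from the reactant at its lowest located minimum, at B3LYP-D3(BJ)/def2-SVP, with geometries and harmonic frequencies of that level, as an ideal gas at 298.15 K and 1 atm; in this class one molecule passes through the saddle point. The Gibbs free energy of activation is the electronic barrier plus the changes in zero-point energy and thermal enthalpy, plus the entropy term, which is minus the temperature times the change in entropy. This reaction's barrier: 31.1 kcal/mol in electronic energy, 28.7 kcal/mol in free energy; the correction is -2.4 kcal/mol. The entropy term alone comes to -0.6 kcal/mol: a single molecule keeps its translation and nearly all its rotation on the way to the saddle point. 606 reactions counted for the class: a median correction of -1.8 kcal/mol, four in five between -2.4 kcal/mol and -1.3 kcal/mol; here it lies at the lower end of that range. Taking 1.8 kcal/mol off the electronic barrier of each of these reactions gave the one in free energy to within 0.6 kcal/mol in at least four cases in five: the margin to keep. Here: 29.3 kcal/mol with the median correction, 28.7 kcal/mol by the calculation: 0.6 kcal/mol apart, inside the margin.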